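Bonds first, and I set the step in front of me: `[Rh+2:6]<-1<-2<-3<-4(<-[c]5([c]1([c]2([c-]3([c]45C)C)C)C)C)(<-[n:5]1c(-c2ccs[cH:3]2)cc(-c2cocc2)cc1-c1sccc1C)[O:2]C(=[O:4])C(C)(C)C>>[Rh+2:6]<-1<-2<-3<-4<-5([c:3]6c(-c7[n:5]5c(cc(-c5cocc5)c7)-c5c(ccs5)C)ccs6)(<-[O:2]=C(C(C)(C)C)[OH:4])<-[c-]5(C)[c]4([c]3([c]1(C)[c]52C)C)C` As drawn, Rh6-C3 and H3-O4 form, and C3-H3 breaks. The step is a carbon-hydrogen cleavage at rhodium in which a bound carboxylate takes the hydrogen. Now I read what sits on the metal. The ligands of Rh6 at the start include pentamethylcyclopentadienyl and pivalate. The carbocyclic ring holds Rh6 side-on through all its ring carbons, and each of them carries a methyl group. The pivalate holds Rh6 through O2. O4 is the carbonyl oxygen on the same carbon, and it stands free at the start. A tert-butyl group sits on that carbon too. N5 is a pyridine nitrogen on Rh6. Opposite N5, the pyridine carries a furan ring. On one flank of N5 sits a methylthiophene. On the other flank sits a thiophene, and that ring is the one that reacts. C3 is its carbon next to sulfur, with H3 on it, and its neighbour links the thiophene to the pyridine. In the end a new ring runs through Rh6, C3, the linking carbons and N5, and the pivalate sits on Rh6 as an acid with the former H3 on O4. The source of both energies and geometries is OrbMol v2 (a neural network potential). The drawing leaves me some questions. How far is C3 from Rh6 at each point? Where is H3 at the saddle point? Do N5 and O2 stay on Rh6? How tall is the barrier, and where does the end lie?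

I start with the carbon. It is not drawn, but at the start C3 is in contact with Rh6. At the saddle point Rh6-C3 stands at 2.23 Å; it is 2.63 Å in the first minimum and 2.02 Å in the second minimum. Then I follow the hydrogen. In the first minimum C3-H3 is 1.08 Å, at the transition state 1.30 Å. H3-O4 passes from 1.32 Å in the transition structure to 0.98 Å in the second minimum. The angle C3-H3-O4 is 172° in the transition state. I turn to the atoms that stay on the metal. Rh6-N5 is 2.16 Å in the first minimum, 2.19 Å in the transition structure and 2.20 Å in the second minimum. In the first minimum Rh6-O2 is 2.06 Å, at the saddle point 2.11 Å, in the second minimum 2.18 Å. At the transition state the angle O2-Rh6-C3 comes to 95°. The angle N5-Rh6-C3 runs from 76° at the saddle point to 77° in the second minimum. Before the energies I settle the bookkeeping. The whole is a singly charged cation, taken without a counterion. Opening the carboxylate chelate comes before this step and is not in the barrier. I look at where the energies come from. OrbMol v2 approximates ωB97M-V/def2-TZVPD; a small network trained at this level on like steps corrected its electronic energies. Zero-point energy is left out of the electronic energies, and a hydrogen moves in this step. The measure is gas-phase electronic energy, from the starting minimum. The path crosses a saddle point 5.5 kcal/mol above the start. The path was traced from a single starting conformer. The end lies 9.2 kcal/mol below the start. My profile then gives 14.7 kcal/mol for the reverse step. The remaining steps of the cycle were not computed.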